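`[RhH:4]<-1(<-[C-]#[O+])(<-[CH:1]([C@@]2(C)COC(=O)[C@@]32OC(c2ccccc2)=CC3=O)=[CH2:3]1)(<-[C-]#[O+])<-[P](C)(C)C`

A: Both sides of this step carry one organic frame: a lactone ring and an oxygen ring with a ketone share a carbon, a phenyl group sits on the oxygen ring, and a methyl group sits on the quaternary carbon attached to C1.

B: The whole step reads `[RhH:4]<-1(<-[C-]#[O+])(<-[CH:1]([C@@]2(C)COC(=O)[C@@]32OC(c2ccccc2)=CC3=O)=[CH2:3]1)(<-[C-]#[O+])<-[P](C)(C)C>>[Rh:4]([C@H:1]([C@@]1(C)COC(=O)[C@@]21OC(=CC2=O)c1ccccc1)[CH3:3])(<-[P](C)(C)C)(<-[C-]#[O+])<-[C-]#[O+]`.

A: The step is a hydride shift from rhodium to the end carbon of a bound alkene.

B: At the start Rh4 bears trimethylphosphine and two carbon monoxide ligands. H4 sits on Rh4 as well, and C1 and C3 hold the metal side-on. In the drawing C3-H4 forms while Rh4-H4 and Rh4-C3 break. In the end form C1 keeps Rh4, and C3 is a methyl group.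

A: Geometries and energies rest on OrbMol v2 (a neural network potential). Before those results, take the blind forecast.

B: The forecaster saw the structures, the kind of step and a remark on the starting form, and no number. It pictured a crowded hydride with a filled valence shell, the alkene probably in the equatorial plane and H4 axial, and it reckoned that the alkene had to turn until C3 and H4 lay in one plane with the metal, at some cost in the electron density the metal gave back. It took the carbon monoxide ligands to leave the metal fairly electron-poor and the hydride mobile, while the trimethylphosphine kept the metal-hydrogen bond reasonably strong. Hydride migration seemed easy to it, since the round hydrogen orbital could bond in several directions at once, but rhodium ending on C1 beside the quaternary ring carbon promised crowding that lifted the saddle point somewhat. The product it pictured as an electron-short, roughly square alkyl that gained a carbon-hydrogen bond, lost the alkene and a metal-hydrogen bond, and won only a little back from a weak contact with the new methyl group or a lactone oxygen, which made the step slightly uphill. That uphill step suggested a somewhat late, still hydride-like saddle point, with the rhodium-hydrogen bond stretched only a little and C3 and H4 still far from a finished bond.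

A: Now the calculation. This is one step of the cycle, from a complex taken as already formed. One arrangement of the ligands was computed. At the start the alkene lies across the line from Rh4 to H4, so its turn is part of the climb.

B: OrbMol v2 aims to copy ωB97M-V/def2-TZVPD, and a small network trained at this level on like steps corrected its electronic energies. The energies come next. The measure is gas-phase electronic energy, from the starting form. The path crosses a saddle point 16.6 kcal/mol above the start. The barrier belongs to a single starting conformer. On the barrier the forecaster said 12.0 kcal/mol, which is 4.6 kcal/mol too low.

A: Where does the step finish?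

B: The step ends 4.5 kcal/mol below its start. The guess for the end minus the start, 4.0 kcal/mol, came out 8.5 kcal/mol too high. Zero-point energy is not part of the electronic energies, and a hydrogen moves in this step.

A: How far has H4 travelled at the saddle point?

B: Rh4-H4 passes from 1.56 Å in the first minimum to 1.63 Å at the saddle. The guess of 1.65 Å for Rh4-H4 at the transition state turned out 0.02 Å too long. C3-H4 passes from 1.58 Å at the transition state to 1.09 Å in the second minimum. For C3-H4 at the saddle the guess came to 1.70 Å, 0.12 Å too long.

A: And the alkene carbons?

B: Rh4-C3 reads 2.26 Å at the saddle point, and at the transition state Rh4-C1 comes to 2.15 Å. C1-C3 is 1.43 Å at the transition state, against 1.40 Å in the first minimum and 1.53 Å in the second minimum.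

A: What shape does the moving hydrogen make with its neighbours?

B: The angle Rh4-H4-C3 measures 89° at the saddle point, and at the saddle point the angle C1-Rh4-H4 comes to 77°.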